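Which bonds change in `[CH:7]#[N+:3][NH-:2].CC[C:6]#[C:9]C(=O)OC>>CC[c:6]1[nH:2][n:3][cH:7][c:9]1C(=O)OC`, and how high is the barrier?

Start with the ring of five reacting atoms at the transition state: C7, N3, N2, C6 and C9. Three of them come from one partner and two from the other, so it helps to take the partners one at a time.

In `[CH:7]#[N+:3][NH-:2]` the chain of three atoms runs C7, N3, N2. C7 carries one hydrogen and is joined to N3 by a triple bond. N3 bears the formal positive charge. N2 carries one hydrogen and the formal negative charge, and a single bond joins it to N3. The two ends of this chain are C7 and N2.

In `CC[C:6]#[C:9]C(=O)OC` the atoms C6 and C9 are joined by a triple bond. C6 carries the ethyl group, and C9 carries the methyl ester group.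

Now read the product, `CC[c:6]1[nH:2][n:3][cH:7][c:9]1C(=O)OC`, around its ring. Going round from N2, the atoms are N3, C7, C9 and C6, and then N2 again. That makes a five-membered ring. C7 is now joined to C9, and N2 is joined to C6, so each end of the chain has found one carbon of the triple bond. C7-C9 forms and N2-C6 forms, and these two are the new bonds. The ester group therefore stands on the ring carbon joined to C7, and the ethyl group stands on the ring carbon joined to N2.

The other three ring bonds already exist in the partners. C7-N3 is triple in the three-atom partner and double in a Kekulé drawing of the product. C9-C6 is triple in its partner and double in that same drawing. N3-N2 is drawn single on both sides. The formal charges on N3 and N2 are absent from the product. C7 and N2 each keep their hydrogen, and the bonds inside the ethyl and ester groups are the same on both sides of the arrow.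

That leaves the height of the barrier to this change.

Energies are electronic, at B3LYP-D3(BJ)/def2-SVP; the barrier is counted from the complex of the two partners; each number in a solvent rests on single points at the gas-phase geometries and is set against the gas phase; 0.5 kcal/mol or less counts as about the same. The calculation finds a barrier of 14.0 kcal/mol in the gas phase. With the conductor-like model, acetonitrile lowers the barrier by 0.3 kcal/mol; toluene lowers it by 0.2 kcal/mol: both count as about the same as in the gas phase. With SMD, acetonitrile lowers the barrier by 0.7 kcal/mol; toluene lowers it by 0.3 kcal/mol: the second counts as about the same as in the gas phase. The conductor-like model and SMD lie within 0.5 kcal/mol of each other in the barrier, for each solvent. By charge is meant the IAO charge. The labelled atoms are C7, N3 and N2 of the three-atom partner and C6 and C9 of the other partner; at them C7-C9 and N2-C6 form, C7-N3 and C9-C6 go from triple to double as drawn, and N3-N2 joins two of them on both sides of the arrow. Signs aside, the labelled atoms bear 0.21 e less charge at the transition state than at the reactant end of the path. Of every 100 of the 7,221 steps computed alike whose labelled atoms bear over 0.10 e less charge, signs aside, at the transition state, acetonitrile in the conductor-like model lowers the barrier in 31, leaves it about the same in 37 and raises it in 32: this step is one of the 37 with about the same barrier; in SMD acetonitrile lowers this step's barrier.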